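Which bonds have to be made and broken, and between which labelled atoms, can be read off the reaction as drawn: `COC[C@H:8]1[CH:2]=[CH:9][CH2:4][O:3][C:1]1=O>>COC/[CH:8]=[CH:2]/[CH:9]=[CH2:4].O=[C:1]=[O:3]`. As drawn, from left to right, this step is a retro-hetero-Diels-Alder loss of carbon dioxide from a 3,6-dihydro-2-pyranone to a diene. The reactant is a six-membered lactone, and its ring runs C8, C2, C9, C4, O3, C1 and back to C8. C8 bears one hydrogen and a methoxymethyl side chain, and it is the one stereocentre of the molecule. C2 and C9 each bear one hydrogen, C4 bears two, and C1 carries the carbonyl oxygen outside the ring. Two single bonds of the ring break: C8-C1, between the carbon with the side chain and the carbonyl carbon, and C4-O3, between the ring methylene and the ring oxygen. On one side these two are separated by O3-C1 alone, on the other by the chain C8, C2, C9, C4. No bond joins atoms that were apart in the reactant: all the making happens between atoms already bonded. O3-C1 rises to a double bond, so C1 leaves with its two oxygens as carbon dioxide. C2-C9, the one carbon-carbon double bond of the ring, drops to a single bond. C8-C2 rises to a double bond, trans as drawn, and C9-C4 rises to a double bond. The ring is gone in the open-chain diene: C4 is now a methylene end, and C8 bears its hydrogen and the side chain on a double bond, with its stereocentre lost. None of the bonds inside the side chain changes. Geometries from B3LYP-D3(BJ)/def2-SVP; on them electronic energies in the gas phase, barriers from the reactant at its lowest located minimum. This step's barrier reads 41.6 kcal/mol at B3LYP/def2-SVP and 40.9 kcal/mol at B3LYP-D3(BJ)/def2-SVP, a move by -0.7 kcal/mol. Of its class 476 steps are computed alike: for them that move has a median of -1.0 kcal/mol, and eight of ten lie between -1.7 kcal/mol and -0.1 kcal/mol: this step lies inside that span. The barrier at B3LYP/def2-SVP with the class's median added came within 0.9 kcal/mol of the barrier at B3LYP-D3(BJ)/def2-SVP in eight of ten or more of these steps: allow for as much on a next step of the class. This step's own sum, 40.6 kcal/mol, misses its barrier at B3LYP-D3(BJ)/def2-SVP by 0.3 kcal/mol: within the allowance.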